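`Fc1ccc([C@H:2]2[CH:4]=[CH:3][S:1]2)cc1`

I start with the drawing. The reactant has a four-membered ring with one sulfur and three carbons. S1 is bonded to C2 and C3. C3 and C4 share the ring double bond, and C4 closes the ring to C2. C2 carries one hydrogen and a phenyl ring with fluorine at the para position.

Now the step itself: `Fc1ccc([C@H:2]2[CH:4]=[CH:3][S:1]2)cc1>>Fc1ccc(/[CH:2]=[CH:4]/[CH:3]=[S:1])cc1`. As drawn, from left to right, this step is a four-electron ring opening of a 2H-thiete. S1-C2 breaks. S1-C3 rises to a double bond, C4-C2 rises to a double bond, and C3-C4 drops to a single bond.

I have one saddle point to deal with, and I put my questions down. How high is the barrier? Which kind of energy am I quoting? From which zero do I count? Where does the step lead?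

I fix my terms. Here the level is ωB97M-V/def2-TZVP//B3LYP-D3(BJ)/def2-SVP in the gas phase, energies are told in electronic energy and a barrier is measured from the reactant at its lowest located minimum, save where something else is named. I begin with the bare electronic number, and the calculation places it at a 21.6 kcal/mol barrier at ωB97M-V/def2-TZVP//B3LYP-D3(BJ)/def2-SVP in the gas phase, in electronic energy, above the reactant at its lowest located minimum.

Next kind of energy. With zero-point energy included, I write a 20.8 kcal/mol barrier at ωB97M-V/def2-TZVP//B3LYP-D3(BJ)/def2-SVP in the gas phase, in electronic energy with zero-point energy, above the reactant at its lowest located minimum. Enthalpy is next, and I note a 20.6 kcal/mol barrier at ωB97M-V/def2-TZVP//B3LYP-D3(BJ)/def2-SVP in the gas phase, in enthalpy, above the reactant at its lowest located minimum. Then free energy, where I have a 21.0 kcal/mol barrier at ωB97M-V/def2-TZVP//B3LYP-D3(BJ)/def2-SVP in the gas phase, in free energy (harmonic, 1 atm), above the reactant at its lowest located minimum. I change the standard state and get a 21.0 kcal/mol barrier at ωB97M-V/def2-TZVP//B3LYP-D3(BJ)/def2-SVP in the gas phase, in free energy (harmonic, 1 M), above the reactant at its lowest located minimum.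

One more treatment remains. After Grimme, each vibration's entropy lies between that of a harmonic oscillator and that of a free rotor, closer to the rotor the softer the vibration, while zero-point energy and enthalpy stay harmonic. This treatment gives a 20.9 kcal/mol barrier at ωB97M-V/def2-TZVP//B3LYP-D3(BJ)/def2-SVP in the gas phase, in free energy (low modes after Grimme, 1 atm), above the reactant at its lowest located minimum. On the other standard state I get a 20.9 kcal/mol barrier at ωB97M-V/def2-TZVP//B3LYP-D3(BJ)/def2-SVP in the gas phase, in free energy (low modes after Grimme, 1 M), above the reactant at its lowest located minimum.

Now the zero. The reactant is one molecule, so the question of separated partners falls away. The minimum at the reactant end of the path is a starting point of its own. Counting from there, I write a 21.6 kcal/mol barrier at ωB97M-V/def2-TZVP//B3LYP-D3(BJ)/def2-SVP in the gas phase, in electronic energy, above the minimum at the reactant end of the path.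

Last question: where does the step lead? I find a reaction energy of -5.1 kcal/mol at ωB97M-V/def2-TZVP//B3LYP-D3(BJ)/def2-SVP in the gas phase, in electronic energy, between the minima at the two ends of the path. I also find a reaction energy of -13.1 kcal/mol at B3LYP-D3(BJ)/def2-SVP in the gas phase, in electronic energy, between the minima at the two ends of the path.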